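`CC(=O)/[CH:4]=[CH:3]\[CH:9]=[CH:5]/[CH:1]=[CH2:8]>>CC(=O)[C@H:4]1[CH2:8][CH:1]=[CH:5][CH:9]=[CH:3]1`

`CC(=O)O/[CH:4]=[CH:3]\[CH:9]=[CH:5]/[CH:1]=[CH2:8]>>CC(=O)O[C@H:4]1[CH2:8][CH:1]=[CH:5][CH:9]=[CH:3]1`

The pair shown is made of two reactions of a single class: from left to right as drawn, a 6 pi electrocyclic ring closure each time.

The acetyl member and the acetoxy member share one carbon skeleton: the labelled atoms C8, C1, C5, C9, C3 and C4 form an unbranched chain in that sequence. On the left-hand side of each reaction this chain is open and carries three double bonds, C8-C1, C5-C9 and C3-C4, with C8 as a terminal methylene carbon. On the right-hand side stands a six-membered carbon ring with two double bonds. The one new bond is C8-C4, which closes the ring. C8-C1, C5-C9 and C3-C4 each drop to a single bond, and C1-C5 and C9-C3 each rise to a double bond. In the ring, C8 is a methylene carbon and C4 a saturated carbon bearing one hydrogen. The group that differs sits on C4, an atom whose bonds change, on both sides of each reaction. In the acetyl member it is the acetyl group, joined to C4 through its carbonyl carbon; in the acetoxy member it is the acetoxy group, joined to C4 through its single-bonded oxygen.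

One definition serves both members: right-hand side less left-hand side, taken between the reactant and the product, each at its lowest located minimum; which member has the lower, that is the more negative, reaction energy is said only for differences above 1.0 kcal/mol; the four reaction energies are electronic energies, computed at B3LYP-D3(BJ)/def2-SVP; the same structures, those optimised in the gas phase, are used in both media. The acetyl member has a reaction energy of -13.1 kcal/mol in the gas phase, the acetoxy member one of -14.7 kcal/mol, so that the acetoxy member lies 1.6 kcal/mol lower. In a conductor-like polarizable continuum model of acetonitrile the acetyl member shows a reaction energy of -12.6 kcal/mol, the acetoxy member one of -14.8 kcal/mol; the difference comes to 2.2 kcal/mol, and the lower value belongs to the acetoxy member. Run the acetoxy member's reaction forwards and the acetyl member's backwards, on paper: the energy of that exchange is the acetoxy member's reaction energy less the acetyl member's. Putting the conductor-like model of acetonitrile in place of the gas phase shifts the acetyl member's reaction energy by +0.5 kcal/mol and the acetoxy member's by -0.1 kcal/mol: the difference goes from -1.6 kcal/mol to -2.2 kcal/mol, a change of 0.6 kcal/mol. Within the class (108 counted pairs from 88 reactions), a reaction energy shifts by 0.4 kcal/mol in the median, a difference by 0.2 kcal/mol (sizes only); eight in ten differences change by 0.6 kcal/mol at most; 81 pairs can be ranked in the gas phase, and in the conductor-like model of acetonitrile the ranking is unchanged in 73, reversed in none and lost, as too close, in 8; this pair was itself counted. For one more pair from the class, take the difference in the conductor-like model of acetonitrile to be its value in the gas phase: within 0.6 kcal/mol of that value eight times out of ten; of the 81 ranked pairs the ranking survives in 73; the 0.2 kcal/mol of a difference compares with 0.4 kcal/mol for a reaction energy on its own: at least double; the accuracy of the continuum model is not what these counts test. Held against that rule, this pair's difference changes by 0.6 kcal/mol, within the rule's 0.6 kcal/mol; the acetoxy member stays the lower member, in the gas phase and in the conductor-like model of acetonitrile.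

How often such an estimate holds was counted on some computed cases of the class; for further cases it may hold less often.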